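`O=[c:2]1[o:5][n:3][c:8](-[c:7]2ccc(-c3ccccc3)s2)[o:4]1`

A: The bonds in play are C7-N3, C7-C8, N3-O5 and C2-O4, in this step: `O=[c:2]1[o:5][n:3][c:8](-[c:7]2ccc(-c3ccccc3)s2)[o:4]1>>O=[C:2]=[O:5].c1ccc(-c2cc[c:7]([N:3]=[C:8]=[O:4])s2)cc1`. C7-N3 forms, C7-C8 breaks, N3-O5 breaks and C2-O4 breaks.

B: Walk me through the reactant before we go on.

A: It has a five-membered ring. The ring runs C2, O5, N3, C8, O4 and back to C2. C2 carries a carbonyl oxygen outside the ring, and C8 carries a thiophene through C7. That thiophene has a phenyl group on its other carbon next to sulfur.

A: As drawn, from left to right, this step is a loss of carbon dioxide from a dioxazolone to an isocyanate (the Lossen type).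

B: Which atoms end up where?

A: C2, O5 and the carbonyl oxygen become carbon dioxide, and O5-C2 rises to a double bond. The other product keeps N3, C8 and O4, with the thiophene now bound through C7 to N3. C8-O4 rises to a double bond.

B: That gives us the structures at both ends. How high is the saddle point between them, and what exactly do we mean when we call one number the barrier?

A: We need a convention for that: the level is ωB97M-V/def2-TZVP//B3LYP-D3(BJ)/def2-SVP in the gas phase and the energies are given in electronic energy, unless something else is named; a barrier is counted from the reactant at its lowest located minimum. On that footing the calculation finds a barrier in electronic energy above the reactant at its lowest located minimum at ωB97M-V/def2-TZVP//B3LYP-D3(BJ)/def2-SVP in the gas phase that comes to 44.1 kcal/mol.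

B: That is the bare electronic energy. What is the next kind along the way?

A: Next comes a barrier in electronic energy with zero-point energy above the reactant at its lowest located minimum at ωB97M-V/def2-TZVP//B3LYP-D3(BJ)/def2-SVP in the gas phase that comes to 41.2 kcal/mol.

B: And once thermal terms enter?

A: For the enthalpy, the calculation has a barrier in enthalpy above the reactant at its lowest located minimum at ωB97M-V/def2-TZVP//B3LYP-D3(BJ)/def2-SVP in the gas phase that comes to 41.8 kcal/mol.

B: And the next kind after that?

A: Here we have a barrier in free energy (harmonic, 1 atm) above the reactant at its lowest located minimum at ωB97M-V/def2-TZVP//B3LYP-D3(BJ)/def2-SVP in the gas phase that comes to 40.2 kcal/mol.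

B: What happens with the treatment of the low modes?

A: With the low modes after Grimme, the figure is a barrier in free energy (low modes after Grimme, 1 atm) above the reactant at its lowest located minimum at ωB97M-V/def2-TZVP//B3LYP-D3(BJ)/def2-SVP in the gas phase that comes to 40.4 kcal/mol.

B: One choice remains, the standard state. What does that term mean?

A: The standard state of a free energy for dissolved species is the reference concentration at which each species is taken, in place of a reference gas pressure. On that reference, the harmonic treatment brings a barrier in free energy (harmonic, 1 M) above the reactant at its lowest located minimum at ωB97M-V/def2-TZVP//B3LYP-D3(BJ)/def2-SVP in the gas phase that comes to 40.2 kcal/mol. With the Grimme treatment, the value is a barrier in free energy (low modes after Grimme, 1 M) above the reactant at its lowest located minimum at ωB97M-V/def2-TZVP//B3LYP-D3(BJ)/def2-SVP in the gas phase that comes to 40.4 kcal/mol.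

B: And where does the step lead?

A: The step has a reaction energy of -38.4 kcal/mol in electronic energy between the minima at the two ends of the path at ωB97M-V/def2-TZVP//B3LYP-D3(BJ)/def2-SVP in the gas phase.

A: The path shows a reaction energy of -43.6 kcal/mol in electronic energy between the minima at the two ends of the path at B3LYP-D3(BJ)/def2-SVP in the gas phase.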